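Let us put both partners on the board as they stand at the reactant end, every bond still as drawn. On the left we have `N#C[C:3]#[N+:2][O-:7]`: a cyano group on C3, C3 triply bonded to N2, and N2 carrying the formal positive charge next to the negatively charged O7. On the right we have `C[C:6](C)=[CH:5]Cl`: C6 bears two methyl groups, C5 bears the chlorine and one hydrogen, and a double bond joins them.

Now the product, `C[C:6]1(C)[C:3](C#N)=[N:2][O:7][C@@H:5]1Cl`. We read the ring round: C6, C3, N2, O7, C5, and back to C6. That is a ring of five atoms. Two bonds form, C3-C6 and O7-C5. In the drawing, C3-N2 drops to a double bond and C6-C5 drops to a single bond. The cyano group stays on C3, the two methyl groups stay on C6, the chlorine stays on C5, which is now a stereocentre next to the ring oxygen.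

So what do we want to know as we walk along the path? Where does the transition state lie, and how high is it? What do the two new bonds look like there? And do they change side by side, or one after the other?

We need our conventions on the board. On the bookkeeping of bonds, by bond order is meant the Wiberg bond order in the IAO basis, by charge the IAO charge. On the energies, barriers are counted from the complex of the two partners; unless something else is named they are given in electronic energy, in the gas phase, at B3LYP-D3(BJ)/def2-SVP.

Let us walk to the top of the profile and look at the two gaps between the partners, the carbon-carbon one and the oxygen-carbon one. The computed path says that 27% into the stretch of the path in which the bonds change, the electronic energy at B3LYP-D3(BJ)/def2-SVP in the gas phase stands at 18.5 kcal/mol above the complex of the two partners; C3-C6 is 2.20 Å long (bond order 0.29), O7-C5 is 2.40 Å long (0.20). Here the reacting atoms form a ring of five atoms. As for the location of the saddle point, the transition state comes at 27% of the stretch of the path in which the bonds change. The height of the climb is then a barrier in electronic energy above the complex of the two partners at B3LYP-D3(BJ)/def2-SVP in the gas phase that comes to 18.5 kcal/mol. On the same geometries, a second functional with a triple-zeta basis gives a barrier in electronic energy above the complex of the two partners at ωB97M-V/def2-TZVP//B3LYP-D3(BJ)/def2-SVP in the gas phase that comes to 20.4 kcal/mol.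

Next we go across to the product end and look at the same two contacts again, and at where the energy has gone. In the calculation, 97% into the stretch of the path in which the bonds change, the electronic energy at B3LYP-D3(BJ)/def2-SVP in the gas phase stands at 27.4 kcal/mol below the complex of the two partners; C3-C6 is 1.54 Å long (bond order 0.94), O7-C5 is 1.60 Å long (0.85).

We leave the two rows of lengths and bond orders side by side on the board, for everyone to read across. One question remains open, the one on sequence between the two new bonds. Followed over the whole stretch, along the path O7-C5 lags behind C3-C6.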